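You begin where the forecaster began. It had the structures and the list of bonds that change. It had no calculated number, neither a length nor an energy. Everything it said came from the drawing, and that is how you should read it. Here is the step it saw: `[CH:5]#[N+:3][CH2-:4].FC(F)(F)C(F)(F)[CH:7]=[CH2:8]>>FC(F)(F)C(F)(F)[C@H:7]1[CH:5]=[N:3][CH2:4][CH2:8]1`.

The step drawn here, read from left to right, is a 1,3-dipolar cycloaddition of a nitrile ylide to an alkene. To name the players, partner A is `[CH:5]#[N+:3][CH2-:4]`, which bears N3, C4 and C5, and partner B is `[CH2:8]=[CH:7]C(F)(F)C(F)(F)F`, which bears C7 and C8.

Now look at the atoms. Partner A is a chain of three heavy atoms, with N3 in the middle, C5 at one end and the methylene carbon C4 at the other. Partner B has its double bond between C7 and C8, and a pentafluoroethyl group sits on C7. Which bonds must form? C5-C7 forms, and C4-C8 forms. The product is a five-membered ring that holds a carbon-nitrogen double bond.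

So how did the forecaster reason from there? It reasoned that partner A would be a strongly nucleophilic dipole with its largest orbital coefficient on C4, but the choice of C4 was probably a mistake, since the largest HOMO coefficient of this nitrile ylide is usually placed on C5. It reasoned that the fluorinated group would make C8 the electrophilic end of partner B, and that C4 would pair with C8. It argued that the same group would lower the alkene orbital that the dipole donates into, and that this would ease the electronic climb. The forecaster expected a further free-energy cost for bringing two molecules together. It inferred its barrier from those two terms.

What about the geometry? The forecaster expected C4-C8 to be the shorter forming bond at the transition state, because, on its premise about C4, nucleophile would meet electrophile there. It expected C5-C7 to stay longer between what it took for a less polarized pair of carbons. It judged that a strongly exothermic step should have an early transition state, because the dipole would be so reactive.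

Now open the calculation. The saddle point has a single imaginary frequency of 314i cm-1, and the path runs in one stage.

Take C5-C7. The optimised structure has C5-C7 measuring 2.45 Å at the transition state. The forecast of 2.45 Å for C5-C7 was exactly right, which counts as a hit.

And at the other end of the dipole? There you find C4-C8 measuring 2.48 Å. The forecast of 2.15 Å for C4-C8 was 0.33 Å too short. For scale, take C5-C7 measuring 1.53 Å at the product end of the path and C4-C8 measuring 1.55 Å.

How far have the bonds come? The bond orders are of Wiberg's kind, in the IAO basis and the charges are IAO charges, at B3LYP-D3(BJ)/def2-SVP. Look at C5-C7 with a bond order of 0.21 at the transition state and C4-C8 with a bond order of 0.24. The bonds inside the partners answer with C7-C8 with a bond order of 1.69 and N3-C4 with a bond order of 1.46. The two forming bonds have made 22% of their change in bond order on average, and C4-C8 and C5-C7 are about equally far along at the transition state. The forming pair shows a synchronicity of 0.93 at the transition state. The blind forecast that the transition state would be early holds: the saddle point is early.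

Which way does charge run? Partner A has given up 0.14 e of charge at the transition state, and partner B has taken up 0.14 e of charge at the transition state. Beside that stand the frontier orbitals: the gap from the HOMO of partner B to the LUMO of partner A at B3LYP-D3(BJ)/def2-SVP, 8.0 eV, is larger than the gap from the HOMO of partner A to the LUMO of partner B at B3LYP-D3(BJ)/def2-SVP, 4.8 eV.

What does it cost to get there? Unless the sentence names something else, read every energy as free energy (harmonic, 1 M) at ωB97X-D/def2-TZVP on geometries from B3LYP-D3(BJ)/def2-SVP in the gas phase and every barrier as measured from the separated molecules. Begin with the partners themselves: the electronic distortion energy of partner A at B3LYP-D3(BJ)/def2-SVP in the gas phase, 9.1 kcal/mol, is larger than that of partner B, 3.7 kcal/mol. Against that cost stands an electronic interaction energy of -13.9 kcal/mol between the two distorted partners at the transition state at B3LYP-D3(BJ)/def2-SVP in the gas phase.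

For the step as a whole, the calculation gives a -58.9 kcal/mol reaction energy in free energy (harmonic, 1 M) between the separate, relaxed molecules of the two sides at ωB97X-D/def2-TZVP//B3LYP-D3(BJ)/def2-SVP in the gas phase.

And the climb to the saddle point? It comes out as a 15.3 kcal/mol barrier in free energy (harmonic, 1 M) above the separated molecules at ωB97X-D/def2-TZVP//B3LYP-D3(BJ)/def2-SVP in the gas phase. The blind forecast of 22.0 kcal/mol for the barrier in free energy (harmonic, 1 M) above the separated molecules at ωB97X-D/def2-TZVP//B3LYP-D3(BJ)/def2-SVP in the gas phase was 6.7 kcal/mol too high.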